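A: Begin with the drawn structures: `[CH:7](/C([C@H]1[C@]2(C)C(=O)/C(=C(/C=C/C=C/C)O)[C@H]([C@@H]1[C@]1(C)OC(C(C)=C1O)=O)[C@](C)(O)C2=O)=O)=[CH:2]\C=C\C.[cH:4]1[cH:3]o[cH:6][cH:1]1>>O=C1[C@@]2(C(=O)[C@]([C@@H]([C@H]([C@]3(C(=C(C)C(O3)=O)O)C)[C@H]2C(=O)[C@H:7]2[C@@H:3]3[CH:4]=[CH:1][C@@H:6](O3)[C@@H:2]2/C=C/C)\C1=C(O)/C=C/C=C/C)(O)C)C`

B: Which atoms react?

A: On the substrate, it is the side-chain double bond between C7 and C2. C7 is joined to a ketone carbonyl and C2 to a propenyl group. On the furan, the reacting atoms are C6 and C3, the two carbons bonded to the ring oxygen.

B: What differs between the two sides of the drawing?

A: C2-C6 forms and C7-C3 forms. C2-C7 becomes single, and C1-C4 becomes double. The product holds a new six-membered ring of carbon atoms, with the furan oxygen as a bridge.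

A: Read left to right, the step is a Diels-Alder reaction.

B: Before any numbers, what did the forecast say about the height of the barrier?

A: The forecaster saw the structures, the changing bonds, the method and the questions, but no number. The forecaster reasoned that furan would be a poor diene because the reaction sacrifices its ring stabilisation. It expected the ketone to give the double bond only limited activation. It also expected the lost conjugation and the propenyl group at C2 to add cost.

B: Did anything pull the other way?

A: The forecaster reasoned that the furan could rest against the carbonyl groups and ring framework of the large substrate. It expected that dispersion contact should lower the apparent barrier.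

B: And the two new bonds?

A: The forecaster reasoned that the largest acceptor coefficient would lie on C2, so C2-C6 should be the shorter bond at the transition state. It expected the propenyl group at C2 to reduce the gap between the two bonds without reversing it.

B: Now the calculation.

A: The scale is gas-phase electronic energy, from the separated molecules. The origin of both geometries and energies is a neural network potential, OrbMol v2. The potential imitates ωB97M-V with def2-TZVPD. A small network taught on related steps at the potential's target DFT level corrected geometries and energies alike.

B: How high is the climb?

A: The calculation arrives at a barrier that comes to 24.4 kcal/mol. The blind forecast of 17.0 kcal/mol for the barrier lies 7.4 kcal/mol under the calculated value. One starting conformer underlies the barrier.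

B: And the energy of the step as a whole?

A: The step comes with a -7.8 kcal/mol reaction energy between the separate, relaxed molecules of the two sides.

B: What do the bonds look like at the saddle point?

A: GFN2-xTB provided the Wiberg bond orders and the charges. The two forming bonds appear as C2-C6 with a bond order of 0.42 at the transition state and C7-C3 with a bond order of 0.33. The substrate's double bond appears as C2-C7 with a bond order of 1.36. Around the furan ring there stand C6-C1 with a bond order of 1.27, C1-C4 with a bond order of 1.57 and C4-C3 with a bond order of 1.31.

B: What yardstick do we have for the lengths?

A: The optimised geometry offers C2-C6 at 1.56 Å at the path's end and C7-C3 at 1.56 Å at the product end.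

B: And the lengths at the saddle point itself?

A: The optimised structure shows C2-C6 at 2.03 Å at the saddle. The guess of 2.10 Å for C2-C6 is 0.07 Å longer than the calculated value.

B: The other bond?

A: Next comes C7-C3 at 2.17 Å at the saddle point. The forecast of 2.38 Å for C7-C3 is 0.21 Å longer than the calculated value. The carbonyl group on the alkene lies away from the diene (exo), and the other approach is not told here.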